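Note to self, groups first, read straight off the drawing in `N#CC[C:8]#[N+:4][S-:1].C[C:2](C)=[N:3]CC#N>>C[C:2]1(C)[C:8](CC#N)=[N:4][S:1][N:3]1CC#N`: a cyanomethyl group sits on C8, two methyl groups sit on C2, and a second cyanomethyl group sits on N3. As drawn, from left to right, this step is a 1,3-dipolar cycloaddition of a nitrile sulfide to an imine. This way round is one of two ways in which these two partners could add; calculation alone does not settle which way such partners take in an experiment.

On the left side, the nitrile sulfide is an open chain of C8, N4 and S1. C8 is triply bonded to N4, N4 has the formal plus charge, and S1, at the end of the chain, has the formal minus charge. In the imine, C2 is double-bonded to N3. The product is one neutral five-membered ring made of one sulfur, two nitrogens and two carbons. Two bonds form: C8-C2 joins the carbon end of the chain to the imine carbon, and S1-N3 joins the sulfur end to the imine nitrogen. C2-N3 drops to a single bond. C8-N4 goes from triple as drawn on the left to double on the product side. C2 ends up with four single bonds, to its two methyl carbons, C8 and N3. N3 has three neighbours: C2, S1 and the methylene carbon of its cyanomethyl group. S1 has two neighbours, N4 and N3, and carries no formal charge on the product side; the same goes for N4, whose neighbours are C8 and S1.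

The two levels differ in how the energy is computed, not in the structures: the geometries are those of B3LYP-D3(BJ)/def2-SVP; electronic energies in the gas phase are used throughout; reaction energies are differences between the separate, relaxed molecules of the two sides. From B3LYP-D3(BJ)/def2-SVP to ωB97M-V/def2-TZVP this step's reaction energy goes from -34.2 kcal/mol to -42.9 kcal/mol, a shift of -8.7 kcal/mol. In this class, with 69 steps counted, the median shift is -5.4 kcal/mol and eight of ten fall between -6.8 kcal/mol and -4.4 kcal/mol; not among those counted, this step lies under that span. With a further step of this class in hand, take 5.4 kcal/mol off its reaction energy at B3LYP-D3(BJ)/def2-SVP to estimate the one at ωB97M-V/def2-TZVP, allowing 1.4 kcal/mol, as far as that span reaches from the median; the margin is on the shift between the two levels alone, not on how accurate either level is. Applied to this step, the rule turns -34.2 kcal/mol into -39.6 kcal/mol (less 5.4 kcal/mol); the calculation at ωB97M-V/def2-TZVP has -42.9 kcal/mol, a gap of 3.3 kcal/mol, outside the margin.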